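`C[S:4](C)=O.Fc1c(F)c(F)c([C:6](=[O:7])[O:9][OH:3])c(F)c1F`

Sulfur S4 of the sulfoxide `CS(C)=O` bears two methyl groups and one oxygen, drawn with a double bond. Its partner is the peracid `[O:7]=[C:6]([O:9][OH:3])c1c(F)c(F)c(F)c(F)c1F`, in which the carbonyl carbon C6 bears the carbonyl oxygen O7, the peroxy oxygen O9 and a benzene ring whose other five carbons each carry a fluorine. O9 is joined to a second oxygen, O3, and O3 bears the hydrogen H3. The two molecules are drawn apart, with no atom of one bonded to an atom of the other. With its labels, the reaction is `C[S:4](C)=O.Fc1c(F)c(F)c([C:6](=[O:7])[O:9][OH:3])c(F)c1F>>C[S:4](C)(=O)=[O:3].Fc1c(F)c(F)c([C:6]([OH:7])=[O:9])c(F)c1F`.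

The step drawn here, read from left to right, is an oxidation of a sulfoxide to a sulfone by a peracid.

The barrier is computed for the neutral sulfoxide and the neutral peracid in the gas phase, so it gives no rate, and this step alone does not show how a sulfoxide compares with its sulfide.

O3 is the atom that changes partners. The O3-O9 bond breaks, the O3-H3 bond breaks, and S4-O3 forms, which places O3 on the sulfur. H3 passes to the carbonyl oxygen of the same peracid molecule: H3-O7 forms. Around C6 the drawn double bond changes place, as C6-O7 drops to a single bond and O9-C6 rises to a double bond. The sulfone `C[S:4](C)(=O)=[O:3]` carries two doubly bonded oxygens on S4, one of them O3, and the acid `[O:9]=[C:6]([OH:7])c1c(F)c(F)c(F)c(F)c1F` carries on C6 a hydroxyl group, made up of O7 and the former H3, and the carbonyl oxygen O9.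

Counted from the separated molecules: electronic energies, gas phase, geometries from B3LYP-D3(BJ)/def2-SVP throughout.

Between M06-2X/def2-TZVP and ωB97M-V/def2-TZVP this step's barrier moves by -3.0 kcal/mol: from 16.9 kcal/mol to 13.9 kcal/mol.

The class's own record, 44 steps computed alike: a median move of -3.4 kcal/mol, eight of ten from -3.8 kcal/mol to -3.1 kcal/mol: this step lies over the upper end of that span.

What carries over to a next step computed alike is the barrier at M06-2X/def2-TZVP plus the class's median, with an allowance of 0.4 kcal/mol, as an estimate of the barrier at ωB97M-V/def2-TZVP: it held in eight of ten or more of these steps.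

This step's own barriers, 16.9 kcal/mol at M06-2X/def2-TZVP and 13.9 kcal/mol at ωB97M-V/def2-TZVP, differ by 3.0 kcal/mol; the class's median added gives a sum of 13.5 kcal/mol, 0.4 kcal/mol away: within the allowance; the allowance is the longer of the span's two sides from the median, so a step beyond the end nearer the median can still lie within the allowance.

The 44 steps counted include this step.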